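`CC[O:8][C@:5]1(CCC(C)C)[N:6]=[N:4]1`

Notes for later, one diazirine step at several levels. Start with C5, the carbon to watch. It carries the ethoxy oxygen O8 and an alkyl chain of two methylene groups ending in an isopropyl group. It is also part of a three-membered ring with N6 and N4, and those two nitrogens are drawn double-bonded to each other.

The step as drawn: `CC[O:8][C@:5]1(CCC(C)C)[N:6]=[N:4]1>>CC[O:8][C:5]CCC(C)C.[N:6]#[N:4]`

The step drawn here, read from left to right, is a loss of dinitrogen from a diazirine to a carbene.

Reading across the arrow, two bonds break, C5-N6 and C5-N4. On the right, N6 and N4 leave as a separate molecule, drawn with a triple bond between them. C5 stays behind with two neighbours, O8 and the methylene carbon of the chain. Nothing new is drawn between the two fragments, and the ethoxy group and the chain come through the step intact.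

The saddle point and the minima on both sides were optimised at B3LYP-D3(BJ)/def2-SVP, in the gas phase. Every other level here is a single point on those geometries. Three things are open. How high is the saddle point above the reactant? How far does that number differ from level to level? And where do the two sides of the arrow lie relative to each other at each level?

The setting, unless another is named: electronic energy, B3LYP-D3(BJ)/def2-SVP, the gas phase; a barrier is measured from the reactant at its lowest located minimum.

Shifts come first, basis set before functional. Keeping the functional and changing the basis set, with B3LYP-D3(BJ)/def2-SVP as the reference, B3LYP-D3(BJ)/def2-TZVP//B3LYP-D3(BJ)/def2-SVP gives a barrier, counted from the reactant at its lowest located minimum, that is 4.9 kcal/mol lower, in electronic energy in the gas phase. Now the other functional, on that same basis set: with B3LYP-D3(BJ)/def2-SVP as the reference, ωB97M-V/def2-TZVP//B3LYP-D3(BJ)/def2-SVP moves the barrier, counted from the reactant at its lowest located minimum, by no more than 1.0 kcal/mol, which counts as about the same, in electronic energy in the gas phase.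

Next, the barriers themselves, with the geometry's own level at the head of the list. With the saddle point and the minima on both sides kept as optimised at B3LYP-D3(BJ)/def2-SVP, the barrier in electronic energy above the reactant at its lowest located minimum in the gas phase comes to 27.6 kcal/mol at B3LYP-D3(BJ)/def2-SVP, 22.7 kcal/mol at B3LYP-D3(BJ)/def2-TZVP and 28.6 kcal/mol at ωB97M-V/def2-TZVP.

Now the two sides of the arrow, carbene plus dinitrogen against the diazirine. The geometry's own level puts the step at a reaction energy of 4.5 kcal/mol at B3LYP-D3(BJ)/def2-SVP in the gas phase, in electronic energy, between the separate, relaxed molecules of the two sides. Changing the basis set, the calculation has a reaction energy of -3.8 kcal/mol at B3LYP-D3(BJ)/def2-TZVP//B3LYP-D3(BJ)/def2-SVP in the gas phase, in electronic energy, between the separate, relaxed molecules of the two sides. The other functional comes out at a reaction energy of -2.0 kcal/mol at ωB97M-V/def2-TZVP//B3LYP-D3(BJ)/def2-SVP in the gas phase, in electronic energy, between the separate, relaxed molecules of the two sides.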